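How high is the barrier of the step `C/[CH:4]=[N+:1](/C)[O-:7].C[C:5](C)=[CH:9]C(F)(F)F>>C[C@@H:4]1[N:1](C)[O:7][C@@H:9](C(F)(F)F)[C:5]1(C)C` at each level applied to its structures, and what shift separates each of those levels from the level of the geometry?

The bonds change in a ring of five reacting atoms at the saddle point, C4, N1, O7, C9 and C5, and the shape of the transition state is endo, with the trifluoromethyl group as the reference group. As drawn, from left to right, this step is a 1,3-dipolar cycloaddition of a nitrone to an alkene. In the left-hand molecule, C4 carries a methyl group and is doubly bonded to N1, which carries a second methyl group and the formal positive charge, while O7 carries the formal negative charge. In the other molecule, C5 carries two methyl groups, C9 carries the trifluoromethyl group, and the two carbons share a double bond. Two bonds form: C4-C5 joins the carbon atoms, and O7-C9 closes the ring. C4-N1 drops to a single bond, and C5-C9 drops to a single bond.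

The saddle point and the minima on both sides were optimised at B3LYP-D3(BJ)/def2-SVP, the level of the geometry. Every other level is a single point on those structures. What barrier and reaction energy does the geometry's own level give? What do the two other levels give, and how far does each barrier lie from the first value?

Here the level is B3LYP-D3(BJ)/def2-SVP in the gas phase, energies are told in electronic energy and a barrier is measured from the separated molecules, save where something else is named. This saddle point carries a barrier of 13.3 kcal/mol at B3LYP-D3(BJ)/def2-SVP in the gas phase, in electronic energy, above the separated molecules. The whole step comes with a -26.9 kcal/mol reaction energy at B3LYP-D3(BJ)/def2-SVP in the gas phase, in electronic energy, between the separate, relaxed molecules of the two sides.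

Now the single points. Evaluated on the structures of the saddle point and the minima, the step has a barrier of 21.8 kcal/mol at M06-2X/def2-TZVP//B3LYP-D3(BJ)/def2-SVP in the gas phase, in electronic energy, above the separated molecules. For the whole step, these single points yield a -28.5 kcal/mol reaction energy at M06-2X/def2-TZVP//B3LYP-D3(BJ)/def2-SVP in the gas phase, in electronic energy, between the separate, relaxed molecules of the two sides. From B3LYP-D3(BJ)/def2-SVP to M06-2X/def2-TZVP//B3LYP-D3(BJ)/def2-SVP the barrier, counted from the separated molecules, rises by 8.5 kcal/mol; both barriers are in electronic energy in the gas phase.

The remaining single point stands on those structures as well. At the saddle point, the calculation has a barrier of 19.6 kcal/mol at PBE0-D3(BJ)/def2-TZVP//B3LYP-D3(BJ)/def2-SVP in the gas phase, in electronic energy, above the separated molecules. The whole step comes out with a -26.1 kcal/mol reaction energy at PBE0-D3(BJ)/def2-TZVP//B3LYP-D3(BJ)/def2-SVP in the gas phase, in electronic energy, between the separate, relaxed molecules of the two sides. From B3LYP-D3(BJ)/def2-SVP to PBE0-D3(BJ)/def2-TZVP//B3LYP-D3(BJ)/def2-SVP the barrier, counted from the separated molecules, rises by 6.3 kcal/mol; both barriers are in electronic energy in the gas phase.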